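Before any number is quoted for this step, it pays to ask what the drawing alone settles. In `Fc1ccc([C:3]#[N+:5][CH2-:9])cc1` the carbon C3 carries a ring bearing fluorine at the opposite position, N5 holds the formal positive charge, and the methylene end C9 holds the formal negative one. In `FC(F)(F)[C:8]#[CH:4]` the carbon C8 carries the trifluoromethyl group, while C4 carries only a hydrogen. The product `Fc1ccc([C:3]2=[N:5][CH2:9][C:8](C(F)(F)F)=[CH:4]2)cc1` contains a five-membered ring. To reach it, C3-C4 forms and C9-C8 forms, and C4-C8 and C3-N5 each drop to a double bond.

That much is plain reading. What has to be known next? How high does the saddle point stand, and counted from where? Does the answer stay put when the same geometries are handed to another level of theory? Does a surrounding medium move it?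

A height means nothing until its convention is fixed, and the convention is this: what follows is electronic energy at ωB97M-V/def2-TZVP on geometries from B3LYP-D3(BJ)/def2-SVP in the gas phase wherever nothing else is named, with each barrier counted from the separated molecules. Under it the calculation finds a 1.9 kcal/mol barrier in electronic energy above the separated molecules at ωB97M-V/def2-TZVP//B3LYP-D3(BJ)/def2-SVP in the gas phase.

Is that the only value this saddle point can carry? Set side by side, on the geometries optimised at B3LYP-D3(BJ)/def2-SVP, the saddle point's and those of the minima on both sides, the barrier in electronic energy above the separated molecules in the gas phase comes to -1.2 kcal/mol at B3LYP-D3(BJ)/def2-SVP, -2.2 kcal/mol at B3LYP-D3(BJ)/6-31G(d), 3.1 kcal/mol at ωB97X-D/def2-TZVP and 1.9 kcal/mol at ωB97M-V/def2-TZVP. The same structure thus bears four values, and the sign itself depends on which one is quoted. How large is each step away from the geometry's own level? For the other small basis, going from B3LYP-D3(BJ)/def2-SVP to B3LYP-D3(BJ)/6-31G(d)//B3LYP-D3(BJ)/def2-SVP, in electronic energy in the gas phase, moves the barrier, counted from the separated molecules, by 1.0 kcal/mol, which counts as about the same. For one of the triple-zeta levels, going from B3LYP-D3(BJ)/def2-SVP to ωB97X-D/def2-TZVP//B3LYP-D3(BJ)/def2-SVP, in electronic energy in the gas phase, raises the barrier, counted from the separated molecules, by 4.3 kcal/mol.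

What remains is the medium. With toluene as a continuum, going from the gas phase to a conductor-like polarizable continuum model of toluene at B3LYP-D3(BJ)/def2-SVP, in electronic energy, moves the barrier, counted from the separated molecules, by 0.4 kcal/mol, which counts as about the same. In the other model of that solvent, going from the gas phase to the SMD (solvation model based on density) continuum model of toluene at B3LYP-D3(BJ)/def2-SVP, in electronic energy, moves the barrier, counted from the separated molecules, by 0.6 kcal/mol, which counts as about the same. Turning to acetonitrile, going from the gas phase to a conductor-like polarizable continuum model of acetonitrile at B3LYP-D3(BJ)/def2-SVP, in electronic energy, moves the barrier, counted from the separated molecules, by 0.9 kcal/mol, which counts as about the same. Finally, going from the gas phase to the SMD (solvation model based on density) continuum model of acetonitrile at B3LYP-D3(BJ)/def2-SVP, in electronic energy, moves the barrier, counted from the separated molecules, by 0.8 kcal/mol, which counts as about the same.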